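`C[Si](C)(C)[C@H:4]1[CH:8]=[CH:6][O:1]1>>C[Si](C)(C)/[CH:4]=[CH:8]/[CH:6]=[O:1]`

`FC(F)[C@H:4]1[CH:8]=[CH:6][O:1]1>>FC(F)/[CH:4]=[CH:8]/[CH:6]=[O:1]`

Read from left to right, both reactions drawn here are of one class: each is a four-electron ring opening of a 2H-oxete.

The single change between the two structures is the group on C4: a trimethylsilyl group in the trimethylsilyl member, a difluoromethyl group in the difluoromethyl member. Each reactant is a four-membered ring of one oxygen and three carbons, with one double bond in the ring. The ring oxygen O1 is bonded to C6 and to C4, C4 is bonded to C8, and the ring double bond joins C6 and C8. In both reactions O1-C4 breaks and no new bond forms between separate atoms. O1-C6 rises to a double bond, C8-C4 rises to a double bond, and C6-C8 drops to a single bond. The changed group is attached directly to C4, an atom of the breaking bond. Each product is an open-chain enal: C6 and O1 make up the aldehyde group, and the changed group stands on C4, at the end of the chain, on the carbon-carbon double bond drawn trans.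

Either member's barrier starts from the reactant at its lowest located minimum; both kinds of energy are computed on one set of geometries, optimised at B3LYP-D3(BJ)/def2-SVP, with the harmonic frequencies from there; the level B3LYP-D3(BJ)/def2-SVP and the gas phase apply to every barrier here; at 1.0 kcal/mol or less a gap counts as too close to call; 298.15 K and 1 atm, ideal gas, are the conditions of the free energies.

In electronic energy the calculation gives 25.4 kcal/mol for the trimethylsilyl member and 28.0 kcal/mol for the difluoromethyl member, a gap of 2.6 kcal/mol with the trimethylsilyl member as the lower.

In free energy one finds a barrier of 23.1 kcal/mol for the trimethylsilyl member and of 25.7 kcal/mol for the difluoromethyl member; the trimethylsilyl member's is the lower by 2.6 kcal/mol.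

With the change of the kind of energy the trimethylsilyl member's barrier moves by -2.3 kcal/mol and the difluoromethyl member's by -2.3 kcal/mol; the gap, the difluoromethyl member's barrier less the trimethylsilyl member's, stays at +2.6 kcal/mol: unchanged to the tenth.

For the 368 pairs counted in this class, which 264 reactions make up, the median size of a barrier's move is 1.9 kcal/mol, that of a gap's move 0.4 kcal/mol; 1.0 kcal/mol or less is the move of eight gaps in ten; among the 296 pairs with a called gap in electronic energy the order is the same in free energy for 282, the other way round for none and too close to call for 14; this pair is one of those counted.

When a further pair of the class is taken up, the gap in electronic energy carries over to free energy as it is, within 1.0 kcal/mol in eight cases of ten; against a gap's 0.4 kcal/mol, a barrier's own median move is 1.9 kcal/mol: twice as much or more; how true the harmonic treatment is lies outside these numbers.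

This pair's gap moves by 0.0 kcal/mol, within the allowance of 1.0 kcal/mol; the pair's order holds: the trimethylsilyl member has the lower barrier in electronic energy and in free energy.

How often such an estimate holds was counted on some computed cases of the class; for further cases it may hold less often.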